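Let us put the step on the board: `c1(Br)c[c:6]([O-:3])c(c(Br)c1Br)Oc1ccc(cc1Br)Br.[CH3:5][Br:9]>>Brc1cc(c(Oc2[c:6](cc(c(c2Br)Br)Br)[O:3][CH3:5])cc1)Br.[Br-:9]`. We begin with what sits around the reacting atoms. O3 carries the formal negative charge and is bonded to the ring carbon C6. One ring neighbour of C6 bears hydrogen, and the other bears the ether oxygen that links the two rings. Beyond those positions the same ring carries three bromines, and the second ring carries two. On the other partner, C5 is a methyl carbon with three hydrogens and Br9 attached. Comparing the two sides of the arrow, O3-C5 forms and C5-Br9 breaks. In the products the negative charge sits on the bromide. In kind, the step is a displacement of halide from an alkyl halide by an aryloxide.

How high is the barrier of this step, and how many different numbers can one saddle point carry? We write one line on the board: counting starts at the separated molecules, in gas-phase electronic energy, unless said otherwise. Behind both geometries and energies stands OrbMol v2, which is a neural network potential. The calculation places this saddle point behind an 8.5 kcal/mol barrier, in electronic energy, above the isolated molecules. One starting conformer lies behind the barrier.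

Now we change the kind of energy. The treatment of low modes after Grimme gives each vibration an entropy between that of a harmonic oscillator and that of a free rotor, closer to the rotor the softer the vibration, while zero-point energy and enthalpy stay harmonic. What happens to our number? Free energy (low modes treated after Grimme, 1 atm and 298 K) in place of electronic energy lifts the barrier from the isolated molecules by 12.3 kcal/mol. The same saddle point now carries a 20.8 kcal/mol barrier, in free energy, above the separated molecules.

From where do we count, then: from the separated molecules, or from the two partners gathered as one? The electronic barrier is 8.6 kcal/mol higher from the partners' complex than from the separate molecules. On the board we now write a 17.1 kcal/mol barrier, in electronic energy, above the complex of the two partners. Beside it we write an 18.4 kcal/mol barrier, in free energy, above the two partners' complex. The potential mimics ωB97M-V in def2-TZVPD.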